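At the reactant end of the path, before any bond has started to change, there is a single open-chain molecule, and the whole step is written here from it to its ring: `C[Si](C)(C)[C:6](/[CH:8]=[N:3]/C)=[N+:7]=[N-:4]>>C[Si](C)(C)[c:6]1[cH:8][n:3](C)[n:4][n:7]1`. The step drawn here, read from left to right, is a ring closure of an alpha-diazoimine to a 1,2,3-triazole.

Start by walking along the chain from the methyl group on N3. N3 is joined to C8 by a double bond, and that pair of atoms is the imine. C8 carries one hydrogen and is joined by a single bond to C6. C6 carries the trimethylsilyl group and is doubly bonded to N7, and N7 in turn is doubly bonded to N4, the last atom of the chain. Those three atoms, C6, N7 and N4, make up the diazo group. As drawn, N7 bears a formal positive charge and N4 a formal negative charge. N7 and N4 carry no substituent at all. The stretch that reacts therefore runs through five atoms in a row, N3, C8, C6, N7 and N4, with a methyl group at N3, a hydrogen at C8 and the trimethylsilyl group at C6.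

Now look at the right-hand side. The product is a five-membered ring of three nitrogen atoms and two carbon atoms, and it has no formal charges. The new bond is N3-N4, which closes the two ends of the stretch onto each other. It is the one bond that forms in this step, and no bond breaks: every connection of the open chain is still there in the ring. What shifts is the bonding along the chain. With the ring written in alternating bonds, N3-C8 and C6-N7 drop to single bonds and C8-C6 rises to a double bond. No group moves. The methyl group stays on N3, which now sits in the ring between C8 and N4. The hydrogen stays on C8, which lies between N3 and C6. The trimethylsilyl group stays on C6, which has N7 as its other neighbour in the ring.

Energies are electronic, at B3LYP-D3(BJ)/def2-SVP in the gas phase, counted from the minimum at the reactant end of the path; how far a bond has come means the share made of its change in Wiberg bond order between the path's two ends. The step has a barrier of 9.7 kcal/mol and a reaction energy of -18.4 kcal/mol. The saddle point in numbers: N3-N4 2.22 Å (bond order 0.34). The 54 steps of its class, computed alike, have a median of 20% for how far the forming bond has come at the saddle point, and eight of ten lie between 16% and 23%; here it is 23%: this step lies at the upper edge of that span. These steps split at their median reaction energy, -22.4 kcal/mol: the more downhill half has its saddle points at a median of 19%, the other half at 21%: in this class the bonds have come less far at the saddle points of the more downhill steps; this step is of the less downhill half. The 87 classes computed alike, cut in three by their median reaction energies: in the most downhill third (-107.9 kcal/mol to -31.5 kcal/mol) the classes' saddle points lie at a median of 27%, in the middle third at 39%, in the third at the uphill end (-9.5 kcal/mol to +39.7 kcal/mol) at 51%; this step's class, at -22.4 kcal/mol, is of the middle third; for related steps textbooks know this direction, the more downhill the earlier the saddle point, as the Hammond postulate.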